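Which bonds change in this sulfur compound, and what barrier goes with the step?

Let us begin with the drawing: `COc1ccc(C[S:4][O:2][CH2:7][C:9]#[CH:6])cc1>>COc1ccc(C[S@:4]([CH:6]=[C:9]=[CH2:7])=[O:2])cc1`. On the left stands `[CH:6]#[C:9][CH2:7][O:2][S:4]Cc1ccc(OC)cc1`. A para-methoxybenzyl group sits on S4, attached through its benzylic methylene carbon. S4 has one further neighbour, O2, and the sulfur-oxygen bond is drawn as a single bond. O2 in turn bears C7, a methylene carbon with two hydrogens. C7 is joined to C9, the inner carbon of the alkyne, and C6 is the terminal alkyne carbon, carrying one hydrogen. The aromatic ring and its methoxy group lie outside the five reacting atoms.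

As drawn, from left to right, this step is a [2,3]-sigmatropic rearrangement of a propargylic sulfenate to an allenyl sulfoxide.

Now take the bonds one at a time. One bond forms, one breaks, and three change their order. C6-S4 forms, joining the terminal alkyne carbon to the sulfur. C7-O2 breaks, which separates the methylene carbon from the oxygen. C9-C7 rises to a double bond. O2-S4 rises to a double bond as well. C6-C9 drops from a triple to a double bond. At the saddle point the reacting atoms form a ring of five atoms: S4, O2, C7, C9 and C6.

What is new in `[CH2:7]=[C:9]=[CH:6][S@:4](=[O:2])Cc1ccc(OC)cc1` is a three-carbon allene chain on the sulfur, ending in a methylene group at C7. S4 now bears a doubly bonded oxygen, the allenyl carbon C6 and the untouched benzylic group, and it is drawn with a defined configuration.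

Barriers from the reactant at its lowest located minimum, in electronic energy, in the gas phase, on geometries optimised at B3LYP-D3(BJ)/def2-SVP.

From B3LYP/def2-SVP to B3LYP-D3(BJ)/def2-SVP this step's barrier goes from 24.6 kcal/mol to 21.0 kcal/mol: by -3.6 kcal/mol.

Of its class 65 steps are computed alike: for them that move has a median of -2.3 kcal/mol, and eight of ten lie between -4.0 kcal/mol and -0.8 kcal/mol: this step lies inside that span.

Add the class's median to a barrier at B3LYP/def2-SVP: in eight of ten or more of these steps the sum lay within 1.7 kcal/mol of the barrier at B3LYP-D3(BJ)/def2-SVP; on a next step of the class allow for as much.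

For this step the sum is 22.3 kcal/mol and the barrier at B3LYP-D3(BJ)/def2-SVP 21.0 kcal/mol: 1.3 kcal/mol apart, within the allowance; without the median added the miss is 3.6 kcal/mol; this step is one of the 65 steps counted.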